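`O=[C:3]1[CH2:5][CH:6]=[CH:4][C@@H:1](c2c(F)c(F)c(F)c(F)c2F)[O:8]1`

A pentafluorophenyl group sits on C1 and a carbonyl oxygen on C3 in the reaction as drawn: `O=[C:3]1[CH2:5][CH:6]=[CH:4][C@@H:1](c2c(F)c(F)c(F)c(F)c2F)[O:8]1>>O=[C:3]=[O:8].Fc1c(F)c(F)c(/[CH:1]=[CH:4]/[CH:6]=[CH2:5])c(F)c1F`. As drawn, from left to right, this step is a retro-hetero-Diels-Alder loss of carbon dioxide from a 3,6-dihydro-2-pyranone to a diene. The five fluorines of that group occupy every free position of its benzene ring, two of them on the carbons flanking the bond to C1. C1 also carries one hydrogen and the ring oxygen O8, and with C4 as its fourth neighbour it is a stereocentre as drawn. C3 is the ester carbon, bound to O8 and to the methylene carbon C5. C5 is bound to C6, and the double bond C6-C4 links C6 to C1 through C4, which closes a six-membered ring. C4 and C6 each carry one hydrogen. Two bonds break in this step: C5-C3 and C1-O8. O8-C3 rises to a double bond, and C3 and O8 leave as carbon dioxide. C6-C4 drops to a single bond. C5-C6 rises to a double bond, and C4-C1 rises to a double bond. The diene is a four-carbon chain running C1, C4, C6, C5, with the pentafluorophenyl group at the C1 end and a methylene end at C5. C1 is no stereocentre in the diene. The C4-C1 double bond is drawn trans, with the pentafluorophenyl group and C6 on opposite sides. One level serves throughout, B3LYP-D3(BJ)/def2-SVP, and the energies are electronic; a solvent model enters by single points alone, on the geometries optimised in the gas phase; every barrier is taken from the reactant at its lowest located minimum. For this step a barrier of 30.0 kcal/mol in a conductor-like polarizable continuum model of acetonitrile stands beside one of 30.8 kcal/mol in the SMD (solvation model based on density) continuum model of acetonitrile, a shift of +0.8 kcal/mol with the change of model. In the class as counted, 493 steps, the median shift of the barrier is +0.7 kcal/mol; eight of ten lie between +0.3 kcal/mol and +1.1 kcal/mol; this step, itself counted, lies within that span. Where a further step of this class comes in, its barrier in the conductor-like model of acetonitrile plus 0.7 kcal/mol stands for the one in the SMD model of acetonitrile; the margin that goes with the estimate is 0.4 kcal/mol, the farthest that the span runs from its median; the margin is on the shift alone, not on how true either model is; more than half of the median shift is margin here (0.4 kcal/mol of 0.7 kcal/mol): the direction carries to a further step, the size much less so. With this step's own numbers the rule reads 30.0 kcal/mol plus 0.7 kcal/mol, or 30.7 kcal/mol; the barrier computed in the SMD model of acetonitrile is 30.8 kcal/mol; the two lie 0.1 kcal/mol apart, inside the margin; without the 0.7 kcal/mol of the rule the gap is 0.8 kcal/mol. On the same geometries the more reliable ωB97M-V/def2-TZVP puts this step's gas-phase barrier 7.0 kcal/mol higher than B3LYP-D3(BJ)/def2-SVP does.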